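Only structures lay in view of the forecaster, along with the bonds that change; every number of the calculation was hidden from it. The drawn reaction is this: `[C@H]1([C:3]([O-:5])=O)C(C)(SC(c2nc3ccc(cc3s2)OC)=N1)C.c1c(ccc([CH2:9][Br:6])c1)F>>s1c2c(ccc(c2)OC)nc1C1=N[C@@H]([C:3]([O:5][CH2:9]c2ccc(cc2)F)=O)C(S1)(C)C.[Br-:6]`. The drawing shows a halide displacement at carbon by a carboxylate. In the substrate O5 is a carboxylate oxygen on C3, and in the fluorobenzyl bromide C9 is a methylene carbon that carries Br6 and the fluorinated ring. O5-C9 forms and C9-Br6 breaks.

What could be argued from that alone? The forecaster reasoned that O5 would attack C9 from the back and displace bromide in one step. It judged the carboxylate a moderate nucleophile. It reasoned that the bare anion would be reactive all the same. The forecaster thought that bromide would be a good leaving group. It assumed that entropy would change little on the climb to a tight transition state. From these points the forecaster inferred a barrier height. For the lengths, the forecaster reasoned that a clearly exothermic step would favour a somewhat early transition state. It thought that a benzylic carbon would tend to give a loose one. C9-Br6 should stretch beyond its reactant length, and O5-C9 should stay well longer than the final bond.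

A sceptic asks first what stands behind the numbers. Behind the energies and coordinates stands OrbMol v2 (a neural network potential). The scale is gas-phase free energy (Grimme's treatment of low modes, 1 atm and 298 K), from the complex of the two partners, unless said otherwise. How high, then, is this step? This step has a barrier that comes to 16.7 kcal/mol. The blind forecast of 12.0 kcal/mol for the barrier lies 4.7 kcal/mol under the calculated value. The barrier rests on a single initial conformer.

A barrier leaves the bonds unexamined, and the terms need fixing. GFN2-xTB supplied the Wiberg bond orders and the charges. How far have the bonds changed at the transition state? There the calculation finds O5-C9 with a bond order of 0.27 in the transition structure and C9-Br6 with a bond order of 0.51. The carboxylate group shows C3-O5 with a bond order of 1.42. And where has the charge gone? The substrate has given up charge at the transition state, and the fluorobenzyl bromide has taken up charge at the transition state.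

Now the lengths, each against its reference. The reference for the leaving bromine is a C9-Br6 distance of 1.97 Å in the path's first minimum, and the saddle point has C9-Br6 at 2.47 Å in the transition structure. The forecast of 2.35 Å for C9-Br6 is 0.12 Å shorter than the calculated value. On the oxygen side, the product has O5-C9 at 1.46 Å at the end of the path, and the saddle point has an O5-C9 length of 2.08 Å in the transition structure. The forecast of 2.02 Å for O5-C9 is 0.06 Å shorter than the calculated value. The potential approximates ωB97M-V/def2-TZVPD.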